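Which frontier orbitals face each other when these two molecules meet? Partner A is `CC(=O)[C:6]#[N+:4][O-:2]`, which bears O2, N4 and C6, and partner B is `COC[C:7]#[N:8]`, which bears C7 and N8. The calculation places the HOMO of partner A at -7.6 eV at B3LYP-D3(BJ)/def2-SVP and the LUMO of partner A at -2.3 eV at B3LYP-D3(BJ)/def2-SVP. For partner B it has the HOMO of partner B at -8.0 eV at B3LYP-D3(BJ)/def2-SVP and the LUMO of partner B at 0.1 eV at B3LYP-D3(BJ)/def2-SVP. Two pairings of an occupied with an empty orbital are open, and a sceptic wants their spacing before anything else. Which pairing is the narrower one? The gap from the HOMO of partner B to the LUMO of partner A at B3LYP-D3(BJ)/def2-SVP, 5.7 eV, is smaller than the gap from the HOMO of partner A to the LUMO of partner B at B3LYP-D3(BJ)/def2-SVP, 7.7 eV. The atoms come next, and for them the drawing is needed.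

The step as drawn is `CC(=O)[C:6]#[N+:4][O-:2].COC[C:7]#[N:8]>>COC[c:7]1[o:2][n:4][c:6](C(C)=O)[n:8]1`. As drawn, from left to right, this step is a 1,3-dipolar cycloaddition of a nitrile oxide to a nitrile. Read the drawing atom by atom. In partner A, C6 is triply bonded to N4, N4 carries the formal positive charge, and O2 carries the formal negative charge. An acetyl group stands on C6. In partner B, C7 is triply bonded to N8, and a methoxymethyl group stands on C7. Two bonds form, C6-N8 and O2-C7, and they join the two molecules into a ring of five atoms: O2, N4, C6, N8 and C7.

Several things stay open. Do the two new bonds close at one pace? What becomes of C6-N4, N8-C7 and N4-O2, which stay inside the ring? Which partner hands over charge? What does it cost to reach the saddle point, and where does the step end?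

Start with geometry. At the saddle point the optimised structure has 2.00 Å for C6-N8 and 2.27 Å for O2-C7 at the transition state. The finished ring has C6-N8 measuring 1.38 Å at the product end of the path and O2-C7 measuring 1.34 Å. A sceptic asks for a second yardstick, one that puts each bond on a scale from nothing to finished. The bond orders are of Wiberg's kind, in the IAO basis and the charges are IAO charges, at B3LYP-D3(BJ)/def2-SVP. How far along that scale has each new bond travelled? C6-N8 has covered 28% of the way to its product bond order at the transition state, and O2-C7 has covered 17% of the way to its product bond order. On average the two forming bonds stand at 22% of their change in bond order. In raw values, the bond order of O2-C7 at the transition state, 0.20, is smaller than that of C6-N8, 0.34. Do the two bonds keep pace along the path? Along the path O2-C7 lags behind C6-N8, and the calculation rates the pair with a synchronicity of 0.76 at the transition state. What of the bonds already present? The transition state carries a bond order of 1.41 for N4-O2 at the transition state, a bond order of 2.04 for C6-N4 and a bond order of 2.60 for N8-C7. Where on the road does that place the structure, and does anything stop along the way? The saddle point is early, and the path runs in one stage.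

Charge is the direct test of the orbital pairing: which way does it flow? Partner B has given up 0.03 e of charge at the transition state, and partner A has taken up 0.03 e of charge at the transition state.

Now the energies, whose terms have to be fixed. What follows is electronic energy with zero-point energy at ωB97X-D/def2-SVP on geometries from B3LYP-D3(BJ)/def2-SVP in the gas phase wherever nothing else is named, with each barrier counted from the separated molecules. What does it cost to bend each partner into the shape of the saddle point? The electronic distortion energy of partner B at B3LYP-D3(BJ)/def2-SVP in the gas phase, 2.0 kcal/mol, is smaller than that of partner A, 21.4 kcal/mol. The distorted partners then meet, and that contact comes to an electronic interaction energy of -16.3 kcal/mol between the two distorted partners at the transition state at B3LYP-D3(BJ)/def2-SVP in the gas phase. How high is the climb, then? The calculation arrives at an 11.2 kcal/mol barrier in electronic energy with zero-point energy above the separated molecules at ωB97X-D/def2-SVP//B3LYP-D3(BJ)/def2-SVP in the gas phase. Where does the step end, once the ring is closed? It ends with a reaction energy of -56.6 kcal/mol in electronic energy with zero-point energy between the separate, relaxed molecules of the two sides at ωB97X-D/def2-SVP//B3LYP-D3(BJ)/def2-SVP in the gas phase.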